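Take one look at `[H]/N=[C:1](/C)[C:6](=O)/[CH:5]=[C:8](/C)O>>[H]/N=[C:1](/C)[C:8](C)(O)[CH:5]=[C:6]=O`: a single carbon is changing its seat. C1, which carries a methyl group and the imine nitrogen, starts out on the carbonyl carbon C6 and ends up on C8, the carbon with the methyl and hydroxyl groups. C1 keeps its methyl group and its nitrogen the whole way. The C6-C1 bond breaks and the C8-C1 bond forms. C6-C5 rises to a double bond and C8-C5 drops to a single bond. C6 now sits in a ketene, and C8 is a saturated carbon with three carbon neighbours and one oxygen. The hydrogens on nitrogen and on oxygen stay where they are drawn.

From these structures the forecaster reasoned that such a shift would be electronically disfavored. The forecaster pictured C1 bridging C6 and C8 in a four-centred arrangement. It reasoned that the imine on C1 would do little to help such a bridge. The starting material should be well conjugated, and the forecaster thought that the ketene and tertiary alcohol of the product would be a poor trade for that conjugation. The step should therefore run noticeably uphill. The forecaster judged the barrier from that uphill, disfavored character and wrote down a single figure. For the geometry it reasoned that the transition state would be late and shifted toward the product. The forecaster expected the new C8-C1 bond to be somewhat shorter than the breaking C6-C1 bond. It expected both to be long, since C1 would bridge the two centres loosely.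

Now to the computed path. The path has a single stage. Unless something else is named, an energy here is an electronic energy at B3LYP-D3(BJ)/def2-SVP in the gas phase, and a barrier is counted from the minimum at the reactant end of the path.

For the height of the climb, one method offers a 74.2 kcal/mol barrier in electronic energy above the minimum at the reactant end of the path at M06-2X/def2-TZVP//B3LYP-D3(BJ)/def2-SVP in the gas phase. A second method gives a 72.9 kcal/mol barrier in electronic energy above the minimum at the reactant end of the path at ωB97M-V/def2-TZVP//B3LYP-D3(BJ)/def2-SVP in the gas phase. The reference figure for this step is a 69.9 kcal/mol barrier in electronic energy above the minimum at the reactant end of the path at B3LYP-D3(BJ)/def2-SVP in the gas phase. The blind forecast of 45.0 kcal/mol for the barrier in electronic energy above the minimum at the reactant end of the path at B3LYP-D3(BJ)/def2-SVP in the gas phase came out 24.9 kcal/mol too low. Across the whole step, from the enol side to the ketene side, the calculation has a reaction energy of 12.5 kcal/mol in electronic energy between the minima at the two ends of the path at B3LYP-D3(BJ)/def2-SVP in the gas phase.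

The two bonds that carry the shift come next. The optimised reactant has C6-C1 at 1.53 Å at the reactant end of the path. Next along the path comes C6-C1 at 1.82 Å at the transition state. The forecast of 2.25 Å for C6-C1 came out 0.43 Å too long. On the side of the new bond, the calculation has C8-C1 at 1.55 Å at the product end of the path. Going back from there, the path has C8-C1 at 2.17 Å at the transition state. The forecast of 2.15 Å for C8-C1 came out 0.02 Å too short, which counts as a hit. Setting the two side by side, C8-C1 at the transition state, 2.17 Å, is longer than C6-C1, 1.82 Å.

Distances tell one part of the story, and the electrons tell another. By bond order is meant the Wiberg bond order in the IAO basis, by charge the IAO charge. The two bonds in question carry a bond order of 0.31 for C8-C1 at the transition state and a bond order of 0.54 for C6-C1. The two bonds to C5 carry a bond order of 1.51 for C6-C5 and a bond order of 1.06 for C8-C5. For the migrating carbon, the calculation pairs C1 with a charge of 0.15 e at the reactant end of the path with C1 with a charge of 0.08 e at the transition state. For the carbon that receives it, the pair is C8 with a charge of 0.25 e at the reactant end of the path and C8 with a charge of 0.36 e at the transition state.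

How far has the shift come at the top of the climb? C8-C1 has made 33% of its change in bond order, and C6-C1 has made 43% of its change in bond order. On average the two forming and breaking bonds stand at 38% of their change in bond order. The blind forecast that the transition state would be late does not hold: the transition state is early.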